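`C1CCC([CH2:11]/[CH:8]=[CH:9]\[CH:1]=[CH:3]/[CH:7]=[CH2:2])C1`

C11 carries a cyclopentyl group and the hydrogen H11, and it is bonded to C8, where a chain of three conjugated double bonds begins: C8-C9, C1-C3 and C7-C2. The chain ends at C2, a bare methylene end with no substituent. The step as drawn is `C1CCC([CH2:11]/[CH:8]=[CH:9]\[CH:1]=[CH:3]/[CH:7]=[CH2:2])C1>>C1CCC(\[CH:11]=[CH:8]/[CH:9]=[CH:1]\[CH:3]=[CH:7]/[CH3:2])C1`.

Reading the two sides against each other, the H11-C2 bond forms and the H11-C11 bond breaks. C11-C8 rises to a double bond, C9-C1 likewise, and C3-C7 likewise. C8-C9 drops to a single bond, C1-C3 likewise, and C7-C2 likewise. The methylene end C2 has become a methyl group, and the cyclopentyl group now sits on a double bond.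

The step drawn here, read from left to right, is a [1,7]-sigmatropic hydrogen shift.

The saddle point and the minima on both sides were optimised at B3LYP-D3(BJ)/def2-SVP. Every other level here is a single point on those optimised structures. Three questions are open. How high is the barrier at the geometry's own level? What do the other levels give? How far does each of them stand from the geometry's own level?

Take the barrier at the geometry's own level. What follows is electronic energy at B3LYP-D3(BJ)/def2-SVP in the gas phase wherever nothing else is named, with each barrier counted from the reactant at its lowest located minimum. For H11 moving from C11 to C2, the calculation finds a barrier of 21.6 kcal/mol in electronic energy above the reactant at its lowest located minimum at B3LYP-D3(BJ)/def2-SVP in the gas phase.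

What do the four other levels give for this one saddle point? The single point that keeps the B3LYP-D3(BJ) name and changes the basis set gives a barrier of 23.8 kcal/mol in electronic energy above the reactant at its lowest located minimum at B3LYP-D3(BJ)/def2-TZVP//B3LYP-D3(BJ)/def2-SVP in the gas phase. The next single point comes out at a barrier of 19.7 kcal/mol in electronic energy above the reactant at its lowest located minimum at PBE0-D3(BJ)/def2-SVP//B3LYP-D3(BJ)/def2-SVP in the gas phase. Another yields a barrier of 26.0 kcal/mol in electronic energy above the reactant at its lowest located minimum at M06-2X/6-311+G(d,p)//B3LYP-D3(BJ)/def2-SVP in the gas phase. The remaining one yields a barrier of 25.4 kcal/mol in electronic energy above the reactant at its lowest located minimum at ωB97X-D/6-311+G(d,p)//B3LYP-D3(BJ)/def2-SVP in the gas phase.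

Where do the two sides of the step lie against each other? The geometry's own level has a reaction energy of -2.1 kcal/mol in electronic energy between the separate, relaxed molecules of the two sides at B3LYP-D3(BJ)/def2-SVP in the gas phase. The single point with the changed basis set has a reaction energy of -2.2 kcal/mol in electronic energy between the separate, relaxed molecules of the two sides at B3LYP-D3(BJ)/def2-TZVP//B3LYP-D3(BJ)/def2-SVP in the gas phase. The next entry is a reaction energy of -2.5 kcal/mol in electronic energy between the separate, relaxed molecules of the two sides at PBE0-D3(BJ)/def2-SVP//B3LYP-D3(BJ)/def2-SVP in the gas phase. The remaining two are a reaction energy of -1.3 kcal/mol in electronic energy between the separate, relaxed molecules of the two sides at M06-2X/6-311+G(d,p)//B3LYP-D3(BJ)/def2-SVP in the gas phase and a reaction energy of -1.3 kcal/mol in electronic energy between the separate, relaxed molecules of the two sides at ωB97X-D/6-311+G(d,p)//B3LYP-D3(BJ)/def2-SVP in the gas phase.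

How far, then, does each barrier stand from the one at the geometry's own level? Taking the levels in the same sequence, in electronic energy in the gas phase, the change from B3LYP-D3(BJ)/def2-SVP to B3LYP-D3(BJ)/def2-TZVP//B3LYP-D3(BJ)/def2-SVP raises the barrier, counted from the reactant at its lowest located minimum, by 2.2 kcal/mol. Next, in electronic energy in the gas phase, the change from B3LYP-D3(BJ)/def2-SVP to PBE0-D3(BJ)/def2-SVP//B3LYP-D3(BJ)/def2-SVP lowers the barrier, counted from the reactant at its lowest located minimum, by 1.9 kcal/mol. Then, in electronic energy in the gas phase, the change from B3LYP-D3(BJ)/def2-SVP to M06-2X/6-311+G(d,p)//B3LYP-D3(BJ)/def2-SVP raises the barrier, counted from the reactant at its lowest located minimum, by 4.4 kcal/mol. Finally, in electronic energy in the gas phase, the change from B3LYP-D3(BJ)/def2-SVP to ωB97X-D/6-311+G(d,p)//B3LYP-D3(BJ)/def2-SVP raises the barrier, counted from the reactant at its lowest located minimum, by 3.8 kcal/mol.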